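Two bonds have to be made and two broken in `[BH3-:6][NH3+:9].N#Cc1ccc(C[CH:3]=[O:8])cc1>>[BH2:6][NH2:9].N#Cc1ccc(C[CH2:3][OH:8])cc1`: H9-O8 and H6-C3 form, while H9-N9 and B6-H6 break. The step drawn here, read from left to right, is a transfer of two hydrogens from an amine borane to a carbonyl group.

The amine borane `[BH3-:6][NH3+:9]` consists of B6 and N9 joined by a single bond. B6 bears three hydrogens, H6 among them, and carries the formal negative charge; N9 bears three hydrogens, H9 among them, and carries the formal positive charge. The two hydrogens that leave this molecule therefore sit on neighbouring atoms, one on boron and one on nitrogen, and the other four stay where they are.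

The carbonyl partner, `N#Cc1ccc(C[CH:3]=[O:8])cc1`, is an aldehyde. C3 is the aldehyde carbon: it bears one hydrogen, is joined to O8 by a double bond, and carries a methylene group as its third substituent. O8 is bonded to C3 alone. The methylene group links C3 to a six-membered benzene ring, and the cyano group stands para to it on that ring. The methylene group, the ring and the cyano group hold none of the bonds that change.

H6 passes from boron to carbon and H9 from nitrogen to oxygen, and C3-O8 drops to a single bond. In the alcohol `N#Cc1ccc(C[CH2:3][OH:8])cc1`, C3 now bears two hydrogens and O8 bears the former H9. The other product, `[BH2:6][NH2:9]`, has two hydrogens on B6, two on N9, and no formal charge on either atom.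

Both barriers are electronic energies in the gas phase, counted from the complex of the two partners, on geometries from B3LYP-D3(BJ)/def2-SVP. From the separated molecules this step's barrier at B3LYP/def2-SVP reads 1.8 kcal/mol; they first bind to a complex 7.4 kcal/mol below them, and from that complex the barriers here are counted. Keep basis-set superposition in mind: with a double-zeta basis, partners that sit close use each other's basis functions, so the complex and the saddle point both come out a few kcal/mol too low relative to the separated molecules. The barrier of this step: 9.2 kcal/mol at B3LYP/def2-SVP; 8.3 kcal/mol at B3LYP-D3(BJ)/def2-SVP; the move, -0.9 kcal/mol. Of its class 155 steps are computed alike: for them that move has a median of -1.3 kcal/mol, and eight of ten lie between -2.3 kcal/mol and -0.7 kcal/mol: this step lies inside that span. For a next step of this class computed alike: add the class's median to the barrier at B3LYP/def2-SVP and allow for 1.0 kcal/mol: in eight of ten or more of these steps the sum lay that near the barrier at B3LYP-D3(BJ)/def2-SVP. On this step itself 9.2 kcal/mol with the median added gives 7.9 kcal/mol, 0.4 kcal/mol from the 8.3 kcal/mol at B3LYP-D3(BJ)/def2-SVP: within that allowance; taken as it is, the barrier at B3LYP/def2-SVP misses that at B3LYP-D3(BJ)/def2-SVP by 0.9 kcal/mol; this step is one of the 155 steps counted.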